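`Cl[C:8]#[N+:3][O-:6].COC[C:4](C)=[S:1]`

The question: when the group on C8 is varied across five members of one cycloaddition, which other quantity changes from member to member along with the barrier?

The answer begins with two drawn reactions, the chloro member, `Cl[C:8]#[N+:3][O-:6].COC[C:4](C)=[S:1]>>COC[C@@:4]1(C)[O:6][N:3]=[C:8](Cl)[S:1]1`, and the trifluoromethyl member, `FC(F)(F)[C:8]#[N+:3][O-:6].COC[C:4](C)=[S:1]>>COC[C@@:4]1(C)[O:6][N:3]=[C:8](C(F)(F)F)[S:1]1`. Both join a chain of three atoms, C8, N3 and O6, to the double bond between S1 and C4. In each, C8-S1 forms and O6-C4 forms. S1-C4 drops to a single bond, and the triple bond C8-N3 becomes the double bond of the new ring. At the transition state the reacting atoms form a ring of five atoms. In the drawn product that ring runs through C4, O6, N3, C8 and S1, and C4 keeps its two side groups.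

The other three members run through the same bond changes. Their varied reactants are `C[C:8]#[N+:3][O-:6]` in the methyl member, `C=C[C:8]#[N+:3][O-:6]` in the vinyl member and `[O-:6][N+:3]#[C:8]Br` in the bromo member. The second reactant, `COCC(C)=S`, is common to all five. What differs is the group on C8, and it sits directly on a reacting atom. As drawn, the members fall into two sets by the atom joined to C8: a carbon in the methyl, trifluoromethyl and vinyl members, a halogen in the chloro and bromo members. Within the carbon set, the attached carbon bears three hydrogens in the methyl member and three fluorines in the trifluoromethyl member, and it is part of a double bond in the vinyl member.

How high are the barriers? The level is ωB97M-V/def2-TZVP//B3LYP-D3(BJ)/def2-SVP in the gas phase and the energies are given in electronic energy, unless something else is named; a barrier is counted from the separated molecules. The calculation places the five in rising order of the barrier in electronic energy above the separated molecules at ωB97M-V/def2-TZVP//B3LYP-D3(BJ)/def2-SVP in the gas phase: the chloro member, 1.9 kcal/mol; the bromo member, 3.0 kcal/mol, and the methyl member, 3.3 kcal/mol, and the vinyl member, 3.3 kcal/mol, about the same; the trifluoromethyl member, 4.7 kcal/mol. The series spans a range of 2.8 kcal/mol between the lowest and the highest value of the barrier in electronic energy above the separated molecules at ωB97M-V/def2-TZVP//B3LYP-D3(BJ)/def2-SVP in the gas phase in the series.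

Take the reaction energy. Between the two sides, the members stand in rising order of the reaction energy in electronic energy between the separate, relaxed molecules of the two sides at ωB97M-V/def2-TZVP//B3LYP-D3(BJ)/def2-SVP in the gas phase: the chloro member, -57.7 kcal/mol; the bromo member, -55.0 kcal/mol; the trifluoromethyl member, -53.3 kcal/mol; the vinyl member, -49.6 kcal/mol; the methyl member, -48.5 kcal/mol. Does the reaction energy go along with the barrier here?

Among the five members, in five of the seven pairs that differ in both, the lower barrier in electronic energy above the separated molecules at ωB97M-V/def2-TZVP//B3LYP-D3(BJ)/def2-SVP in the gas phase goes with the lower reaction energy between the separate, relaxed molecules of the two sides, in the other two with the higher: the two do not go one way together.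

Next comes the atom that carries the varied group. By bond order is meant the Wiberg bond order in the IAO basis, by charge the IAO charge, at B3LYP-D3(BJ)/def2-SVP. At C8 the optimised structures place the members in rising order of the charge on C8 at the transition state: the bromo member, -0.12 e; the chloro member, -0.05 e, and the trifluoromethyl member, -0.05 e, about the same; the vinyl member, 0.05 e, and the methyl member, 0.07 e, about the same. Does the charge on C8 at the transition state go along with the barrier?

Among the five members, in three of the six pairs that differ in both, the lower barrier in electronic energy above the separated molecules at ωB97M-V/def2-TZVP//B3LYP-D3(BJ)/def2-SVP in the gas phase goes with the more negative charge on C8 at the transition state, in the other three with the more positive: the two do not go one way together; in one further pair the barrier differs though that charge does not.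

What of S1, the atom that meets C8 in the new ring? The halogen set shows -0.09 e on S1 at the transition state of the chloro member and -0.09 e on S1 at the transition state of the bromo member. The carbon set shows -0.13 e on S1 at the transition state of the methyl member, -0.11 e on S1 at the transition state of the vinyl member and 0.00 e on S1 at the transition state of the trifluoromethyl member.

How evenly do the two new bonds change? The members stand in rising order of the synchronicity at the transition state: the trifluoromethyl member, 0.70; the bromo member, 0.94, and the chloro member, 0.94, and the vinyl member, 0.95, and the methyl member, 0.99, about the same. Bond by bond, at the transition state of the chloro member, C8-S1 and O6-C4 are about equally far along. For the two carbon-set members with a bond-by-bond answer, at the transition state of the methyl member, C8-S1 and O6-C4 are about equally far along, and C8-S1 and O6-C4 are about equally far along at the transition state of the vinyl member.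

Where on the path does the saddle point stand? In the calculation, the transition state is early in all five members. How far have the new bonds come there? In the halogen set, the two forming bonds have made 18% of their change in bond order on average at the transition state of the chloro member, and the two forming bonds have made 20% of their change in bond order on average at the transition state of the bromo member. In the carbon set, the two forming bonds have made 24% of their change in bond order on average at the transition state of the methyl member, the two forming bonds have made 24% of their change in bond order on average at the transition state of the vinyl member, and the two forming bonds have made 22% of their change in bond order on average at the transition state of the trifluoromethyl member.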